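What sits on the atoms that have to react? In `C=C/C=C/C(F)(F)F` a trifluoromethyl group stands on one end of a pair of double bonds joined by a single bond, and the other end is a methylene. In `CC(C)=C[N+](=O)[O-]` one alkene carbon carries two methyl groups, and the other carries the nitro group and a hydrogen. With labels, the step runs `FC(F)(F)/[CH:5]=[CH:3]/[CH:1]=[CH2:6].C[C:8](C)=[CH:4][N+](=O)[O-]>>C[C:8]1(C)[C@@H:5](C(F)(F)F)[CH:3]=[CH:1][CH2:6][C@H:4]1[N+](=O)[O-]`. Two bonds form: C6-C4 joins the methylene end to the carbon with the nitro group, and C5-C8 joins the carbon with the trifluoromethyl group to the carbon with the two methyl groups. In the same step C1-C3 rises to a double bond, C6-C1 drops to a single bond, C3-C5 drops to a single bond and C4-C8 drops to a single bond. The step drawn here, read from left to right, is a Diels-Alder reaction.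

At the endo saddle point the reacting atoms form a ring of six atoms. That structure and the minima on both sides were optimised at B3LYP-D3(BJ)/def2-SVP, and every other level here is a single point on those structures. Two questions are open. How high is the barrier, and how far does its number differ from level to level?

Energies are given in electronic energy at B3LYP-D3(BJ)/def2-SVP in the gas phase and a barrier is counted from the separated molecules, unless something else is named. The starting level places the saddle point at a 14.9 kcal/mol barrier above the separated molecules, in electronic energy at B3LYP-D3(BJ)/def2-SVP in the gas phase. The step as a whole has a reaction energy that comes to -43.8 kcal/mol between the separate, relaxed molecules of the two sides, in electronic energy at B3LYP-D3(BJ)/def2-SVP in the gas phase.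

What happens if the name of the functional stays and only the basis set changes? B3LYP-D3(BJ)/def2-TZVP yields a 21.5 kcal/mol barrier above the separated molecules, in electronic energy at B3LYP-D3(BJ)/def2-TZVP//B3LYP-D3(BJ)/def2-SVP in the gas phase. Beside it stands a reaction energy that comes to -32.8 kcal/mol between the separate, relaxed molecules of the two sides, in electronic energy at B3LYP-D3(BJ)/def2-TZVP//B3LYP-D3(BJ)/def2-SVP in the gas phase. Set against B3LYP-D3(BJ)/def2-SVP, B3LYP-D3(BJ)/def2-TZVP//B3LYP-D3(BJ)/def2-SVP raises the barrier, counted from the separated molecules, by 6.6 kcal/mol; both barriers are in electronic energy in the gas phase.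

Does a number from B3LYP/6-31G(d) need checking as well? This single point yields a 27.9 kcal/mol barrier above the separated molecules, in electronic energy at B3LYP/6-31G(d)//B3LYP-D3(BJ)/def2-SVP in the gas phase. Beside it stands a reaction energy that comes to -30.4 kcal/mol between the separate, relaxed molecules of the two sides, in electronic energy at B3LYP/6-31G(d)//B3LYP-D3(BJ)/def2-SVP in the gas phase. Set against B3LYP-D3(BJ)/def2-SVP, B3LYP/6-31G(d)//B3LYP-D3(BJ)/def2-SVP raises the barrier, counted from the separated molecules, by 13.0 kcal/mol; both barriers are in electronic energy in the gas phase.

Now another functional on that basis set: what comes from M06-2X/6-31G(d)? The saddle point now carries a 16.6 kcal/mol barrier above the separated molecules, in electronic energy at M06-2X/6-31G(d)//B3LYP-D3(BJ)/def2-SVP in the gas phase. The step has a reaction energy that comes to -51.5 kcal/mol between the separate, relaxed molecules of the two sides, in electronic energy at M06-2X/6-31G(d)//B3LYP-D3(BJ)/def2-SVP in the gas phase. Set against B3LYP-D3(BJ)/def2-SVP, M06-2X/6-31G(d)//B3LYP-D3(BJ)/def2-SVP raises the barrier, counted from the separated molecules, by 1.7 kcal/mol; both barriers are in electronic energy in the gas phase.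

One name remains to ask about, on the basis set of the starting level: PBE0-D3(BJ)/def2-SVP. Here the saddle point carries a 13.6 kcal/mol barrier above the separated molecules, in electronic energy at PBE0-D3(BJ)/def2-SVP//B3LYP-D3(BJ)/def2-SVP in the gas phase. The step has a reaction energy that comes to -53.4 kcal/mol between the separate, relaxed molecules of the two sides, in electronic energy at PBE0-D3(BJ)/def2-SVP//B3LYP-D3(BJ)/def2-SVP in the gas phase. Set against B3LYP-D3(BJ)/def2-SVP, PBE0-D3(BJ)/def2-SVP//B3LYP-D3(BJ)/def2-SVP lowers the barrier, counted from the separated molecules, by 1.3 kcal/mol; both barriers are in electronic energy in the gas phase. Outside that comparison, for steps of this kind the more reliable ωB97M-V/def2-TZVP puts the reaction energy about 10 kcal/mol lower than B3LYP-D3(BJ)/def2-TZVP does, which would make it about -43 kcal/mol for this step. ωB97M-V/def2-TZVP also gives this step a barrier of 22.8 kcal/mol.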